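The case begins with what the drawing of `C[C-:1]=[N+:4]=[CH:8]/[C:3](O)=[CH:6]\O` shows. C1 carries a methyl group and a formal negative charge, and it is doubly bonded to N4, which carries the formal positive charge. N4 is in turn doubly bonded to C8, a carbon with one hydrogen. C8 is joined by a single bond to C3, which bears a hydroxyl group, and C3 is doubly bonded to C6, which bears a second hydroxyl group and one hydrogen. The five atoms C1, N4, C8, C3 and C6 thus make an open chain whose two ends, C1 and C6, are not bonded to each other.

In the product `C[C:1]1=[N:4][CH:8]=[C:3](O)[CH:6]1O` these same five atoms make a ring. C6-C1 forms. C6-C3 drops to a single bond, C3-C8 rises to a double bond, and C8-N4 drops to a single bond. The methyl group stays on C1, both hydroxyl groups stay where they were, and the formal charges are gone. The reacting atoms at the transition state form a ring of five atoms, the ring that the product keeps.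

Three questions are open. How high is the barrier to closing the ring? Where on the path does the transition state lie? How long is C6-C1 at the points that the calculation samples, and what is the energy there?

Two conventions are needed for the answers. For the energies, the level is B3LYP-D3(BJ)/def2-SVP in the gas phase and the energies are given in electronic energy, unless something else is named; a barrier is counted from the minimum at the reactant end of the path. For the bonding, charges are IAO charges and bond orders are Wiberg bond orders in the IAO basis.

The ring closure has, by the calculation, a 16.6 kcal/mol barrier in electronic energy above the minimum at the reactant end of the path at B3LYP-D3(BJ)/def2-SVP in the gas phase. On the same geometries the calculation gives a 15.2 kcal/mol barrier in electronic energy above the minimum at the reactant end of the path at ωB97M-V/def2-TZVP//B3LYP-D3(BJ)/def2-SVP in the gas phase.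

As to the position of the saddle point, the calculation finds that the transition state comes at 30% of the stretch of the path in which the bonds change. In terms of the bonds, judged by how far the bond changes have come, the transition state is early. On the shape of the profile, the path runs in one stage.

The path can now be followed past the saddle point toward the ring. The quantity to watch is the distance between the two chain ends, C1 with its methyl group and C6 with its hydroxyl group, along with the bond order between them. The calculation gives that at 50% of the stretch of the path in which the bonds change the electronic energy at B3LYP-D3(BJ)/def2-SVP in the gas phase is 13.0 kcal/mol above the minimum at the reactant end of the path, with C6-C1 at 2.25 Å (bond order 0.50). For the new bond itself, C6-C1 reaches half of its change at 50% of the stretch of the path in which the bonds change.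

What remains is the product end of the stretch, where the same two atoms are again the ones to look at. The calculation gives that at 95% of the stretch of the path in which the bonds change the electronic energy at B3LYP-D3(BJ)/def2-SVP in the gas phase is -19.0 kcal/mol above the minimum at the reactant end of the path, with C6-C1 at 1.70 Å (bond order 0.89).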